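The bonds we have to make and break stand in `FC(F)[C:5]#[N+:1][S-:7].CS(=O)(=O)/[N:3]=[CH:2]/C>>CS(=O)(=O)[N:3]1[S:7][N:1]=[C:5](C(F)F)[C@@H:2]1C`. C5-C2 is a new bond, and so is S7-N3. C5-N1 is drawn triple on the left and double on the right, and C2-N3 drops to a single bond. No atom leaves either partner. The drawn product holds a ring of five atoms: N3, S7, N1, C5 and C2. The difluoromethyl group stays on C5, the methyl group on C2 and the methanesulfonyl group on N3.

The step drawn here, read from left to right, is a 1,3-dipolar cycloaddition of a nitrile sulfide to an imine. This way round is one of two ways in which these two partners could add; calculation alone does not settle which way such partners take in an experiment.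

We have the saddle point and the minima on both sides as optimised at B3LYP-D3(BJ)/def2-SVP in the gas phase. Every other level on our board is a single point on those geometries. How high does the saddle point stand, and what does the reaction energy come to? What do the other levels give for those two quantities on this one step?

Our convention for the board: unless something else is named, an energy here is an electronic energy at B3LYP-D3(BJ)/def2-SVP in the gas phase and a barrier is counted from the separated molecules. We begin at the geometry's own level. Here the saddle point carries a 2.3 kcal/mol barrier in electronic energy above the separated molecules at B3LYP-D3(BJ)/def2-SVP in the gas phase. For the whole step the calculation finds a reaction energy that comes to -38.7 kcal/mol in electronic energy between the separate, relaxed molecules of the two sides at B3LYP-D3(BJ)/def2-SVP in the gas phase.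

Now we take the same structures to M06-2X/6-311+G(d,p). What stands at the saddle point now? We write down an 8.9 kcal/mol barrier in electronic energy above the separated molecules at M06-2X/6-311+G(d,p)//B3LYP-D3(BJ)/def2-SVP in the gas phase. Beside it goes a reaction energy that comes to -41.3 kcal/mol in electronic energy between the separate, relaxed molecules of the two sides at M06-2X/6-311+G(d,p)//B3LYP-D3(BJ)/def2-SVP in the gas phase. Going from B3LYP-D3(BJ)/def2-SVP to M06-2X/6-311+G(d,p)//B3LYP-D3(BJ)/def2-SVP, in electronic energy in the gas phase, raises the barrier, counted from the separated molecules, by 6.6 kcal/mol.

Next we change the basis set and write M06-2X/def2-TZVP on the board. The saddle point now carries a 10.5 kcal/mol barrier in electronic energy above the separated molecules at M06-2X/def2-TZVP//B3LYP-D3(BJ)/def2-SVP in the gas phase. The two ends of the step give a reaction energy that comes to -41.1 kcal/mol in electronic energy between the separate, relaxed molecules of the two sides at M06-2X/def2-TZVP//B3LYP-D3(BJ)/def2-SVP in the gas phase. Going from B3LYP-D3(BJ)/def2-SVP to M06-2X/def2-TZVP//B3LYP-D3(BJ)/def2-SVP, in electronic energy in the gas phase, raises the barrier, counted from the separated molecules, by 8.2 kcal/mol.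

The other functional on our list comes with two basis sets, and we take the split-valence one to begin with, ωB97X-D/def2-SVP. For the saddle point we note a 7.6 kcal/mol barrier in electronic energy above the separated molecules at ωB97X-D/def2-SVP//B3LYP-D3(BJ)/def2-SVP in the gas phase. The two ends of the step give a reaction energy that comes to -43.7 kcal/mol in electronic energy between the separate, relaxed molecules of the two sides at ωB97X-D/def2-SVP//B3LYP-D3(BJ)/def2-SVP in the gas phase. Going from B3LYP-D3(BJ)/def2-SVP to ωB97X-D/def2-SVP//B3LYP-D3(BJ)/def2-SVP, in electronic energy in the gas phase, raises the barrier, counted from the separated molecules, by 5.3 kcal/mol.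

That leaves one line on the board, ωB97X-D/def2-TZVP. What do these single points say of the saddle point? We write down a 12.3 kcal/mol barrier in electronic energy above the separated molecules at ωB97X-D/def2-TZVP//B3LYP-D3(BJ)/def2-SVP in the gas phase. Under it goes a reaction energy that comes to -41.0 kcal/mol in electronic energy between the separate, relaxed molecules of the two sides at ωB97X-D/def2-TZVP//B3LYP-D3(BJ)/def2-SVP in the gas phase. Going from B3LYP-D3(BJ)/def2-SVP to ωB97X-D/def2-TZVP//B3LYP-D3(BJ)/def2-SVP, in electronic energy in the gas phase, raises the barrier, counted from the separated molecules, by 10.0 kcal/mol.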